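A: Start from the chain as drawn, `C/[N:3]=[N:7]/[N:6]=[C:5](N)N`. N3 bears a methyl group and is double-bonded to N7. N7 is joined by a single bond to N6, and N6 is double-bonded to C5. C5 carries two amino groups.

B: And the other end of the step?

A: `C[N:3]1[N:7]=[N:6][C:5]1(N)N`. N3 and C5 are the two ends of the four-atom chain, so a bond between them closes a ring. C5-N3 forms. C5-N6 drops to a single bond, N7-N6 rises to a double bond, and N7-N3 drops to a single bond.

B: Then C5 ends with four single bonds, three of them to ring or amino nitrogens beyond the new one. What does the saddle point look like?

A: At the saddle point the reacting atoms N3, N7, N6 and C5 form a ring of four atoms. The methyl group stays on N3 and both amino groups stay on C5 throughout.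

B: Where were the geometries found?

A: The saddle point and the minima on both sides were optimised at B3LYP-D3(BJ)/def2-SVP; every other level is a single point on those geometries.

B: Then my questions are these. How high is the climb? How does the number move when the dispersion term is left out, and when the functional and basis set are exchanged?

A: A convention before any energy: unless something else is named, an energy here is an electronic energy at B3LYP-D3(BJ)/def2-SVP in the gas phase, and a barrier is counted from the minimum at the reactant end of the path.

B: Good. The barriers, then.

A: The calculation gives this: with the saddle point and the minima on both sides kept as optimised at B3LYP-D3(BJ)/def2-SVP, the barrier in electronic energy above the minimum at the reactant end of the path in the gas phase comes to 32.4 kcal/mol at B3LYP/def2-SVP, 31.2 kcal/mol at M06-2X/def2-TZVP and 32.1 kcal/mol at B3LYP-D3(BJ)/def2-SVP.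

B: And the reaction energies, in the same order of levels?

A: With the dispersion term left out, the calculation gives a reaction energy of 24.0 kcal/mol in electronic energy between the minima at the two ends of the path at B3LYP/def2-SVP//B3LYP-D3(BJ)/def2-SVP in the gas phase. The geometry's own level gives a reaction energy of 23.0 kcal/mol in electronic energy between the minima at the two ends of the path at B3LYP-D3(BJ)/def2-SVP in the gas phase. The other functional gives a reaction energy of 18.2 kcal/mol in electronic energy between the minima at the two ends of the path at M06-2X/def2-TZVP//B3LYP-D3(BJ)/def2-SVP in the gas phase.

B: Now the shifts in the barrier. What does the dispersion term do?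

A: For this ring closure, at B3LYP-D3(BJ)/def2-SVP, in electronic energy, the D3(BJ) dispersion term moves the barrier, counted from the minimum at the reactant end of the path, by 0.3 kcal/mol, which counts as about the same.

B: And the change of functional and basis set?

A: For the same saddle point, going from B3LYP-D3(BJ)/def2-SVP to M06-2X/def2-TZVP//B3LYP-D3(BJ)/def2-SVP, in electronic energy in the gas phase, moves the barrier, counted from the minimum at the reactant end of the path, by 0.9 kcal/mol, which counts as about the same.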